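In `COC[C:6]([CH2:3][CH2:7][CH:8]=[CH2:5])=[CH2:9]>>COC[C:6](=[CH2:3])[CH2:9][CH2:5][CH:8]=[CH2:7]`, the one substituent on the reacting carbons is a methoxymethyl group, and it stands on C6. C6 is an internal alkene carbon: it carries that group, a double bond to the methylene end C9, and a single bond to the methylene carbon C3. C3 is bonded to a second methylene carbon, C7, and C7 is bonded to C8, the inner carbon of a vinyl group whose terminal carbon is C5. Reading along the chain gives C9, C6, C3, C7, C8, C5: a carbon-carbon double bond at each end, with the single bond C3-C7 in the middle. This is the skeleton of a Cope rearrangement: a new bond joins the two chain ends, the central bond breaks, and both double bonds shift by one position. Here C5-C9 is the new bond and C3-C7 is lost. C6 and C8, the inner carbons of the two alkene units, each hold a double bond on both sides of the arrow, but to a different partner: C6 passes from C9 to C3, and C8 passes from C5 to C7. C9 becomes a methylene carbon between C6 and C5, while C3 and C7 become the terminal methylene carbons. The methoxymethyl group stays on C6, and no bond within it changes. Only the labels tell the two sides apart: reactant and product are both the plain structure `C=CCCC(=C)COC`. At the saddle point the reacting atoms C3, C6, C9, C5, C8 and C7 form a ring of six atoms with the shape of a boat.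

Energies are electronic, at B3LYP-D3(BJ)/def2-SVP; the barrier is counted from the minimum at the reactant end of the path; each number in a solvent rests on single points at the gas-phase geometries and is set against the gas phase; 0.5 kcal/mol or less counts as about the same. For this boat-shaped saddle point the calculation finds a barrier of 38.3 kcal/mol in the gas phase. Acetonitrile lowers the barrier by 0.5 kcal/mol in the conductor-like model and lowers it by 0.7 kcal/mol in SMD: the first counts as about the same as in the gas phase. Toluene lowers the barrier by 0.3 kcal/mol in the conductor-like model and lowers it by 0.4 kcal/mol in SMD: both count as about the same as in the gas phase. Between the two solvents in the conductor-like model the barrier differs by 0.2 kcal/mol, which counts as about the same. By charge is meant the IAO charge. The labelled atoms are the carbons C3, C5, C6, C7, C8 and C9 as drawn; at them C5-C9 forms, C3-C7 breaks, C3-C6 and C7-C8 each rise to a double bond, and C5-C8 and C6-C9 each drop to a single bond. The labelled atoms bear about as much charge, whatever its sign, at the transition state as at the reactant end of the path. Take 100 steps computed alike whose labelled atoms bear about as much charge, signs aside, at the transition state: acetonitrile in the conductor-like model lowers the barrier in 54 of them, leaves it about the same in 33 and raises it in 13; this step is among the 33 with about the same barrier; in SMD acetonitrile lowers this step's barrier.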